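How high a barrier stands between this aryl radical and its ring closure? The step as drawn: `c1(c(OC[CH:6]=[CH2:5])[c:8]c(O)c(CC=C(C)C)c1O)[C@@H](c1c(O)c(c(O)c(C(=O)C)c1O)CC=C(C)C)c1ccc(F)cc1>>c1(c(O)c(c(O)c(CC=C(C)C)c1O)C(=O)C)[C@H](c1c(O)c(CC=C(C)C)c([c:8]2c1OC[C@H:6]2[CH2:5])O)c1ccc(cc1)F`. As drawn, the step is a closure of a five-membered ring by an aryl radical at an allyl group.

In the reactant, C8 is the ring carbon that carries the unpaired electron. One neighbour of C8 bears a hydroxyl group; the other bears the oxygen of the allyl group. In that allyl group, C6 is the inner alkene carbon and C5 the methylene end. C6-C8 forms, and no bond breaks. C5-C6 turns into a single bond, and the unpaired electron sits on C5 in the product. The rest of the molecule, with its fluorophenyl group, its acetyl group and two more alkene side chains, is drawn the same on both sides.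

How near must C6 and C8 come at the transition state? And how much of the double bond has gone there? The calculation shows a C6-C8 distance of 2.35 Å in the transition state, beside a C5-C6 length of 1.34 Å at the transition state. For comparison, the alkene in the reactant has C5-C6 at 1.32 Å at the start of the path. The new ring has C6-C8 measuring 1.52 Å at the product end, with C5-C6 at 1.48 Å in the path's last minimum.

How high is the climb to that transition state, and where does the step finish? For the energies, gas-phase electronic energy is meant, measured from the minimum at the start of the path. Behind both geometries and energies stands OrbMol v2, a neural network potential. The ring closure comes out with a barrier of 3.2 kcal/mol. The step finishes with a reaction energy of -35.4 kcal/mol from start to end of the path. The barrier comes from a single starting conformer. The potential was fitted to ωB97M-V with def2-TZVPD.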